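`Fc1c(F)c(F)c(-[c:7]2[n:2][n:3][n:9](-c3ccccc3)[n:6]2)c(F)c1F`

What is the barrier of the step below, and what can that one word stand for at a single saddle point? C7 carries a pentafluorophenyl group and N9 carries a phenyl group. Both atoms belong to a five-membered ring of one carbon and four nitrogens, with N6 between them and N2 and N3 on the other side. The step as drawn is `Fc1c(F)c(F)c(-[c:7]2[n:2][n:3][n:9](-c3ccccc3)[n:6]2)c(F)c1F>>Fc1c(F)c(F)c([C:7]#[N+:6][N-:9]c2ccccc2)c(F)c1F.[N:2]#[N:3]`. The bonds C7-N2 and N9-N3 break, and N2 and N3 leave as dinitrogen. As drawn, from left to right, this step is a loss of dinitrogen from a 2,5-disubstituted tetrazole to a nitrile imine.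

The forecaster reasoned that the pentafluorophenyl group on C7 should ease the ring opening slightly. It reasoned that the phenyl group on N9 should spread the negative charge building on that nitrogen. The forecaster judged that a ring of this kind should open slowly and need strong heating. The forecaster expected the reaction to be uphill in electronic energy. It reasoned that the ring and two sigma bonds would be sacrificed and that the dinitrogen triple bond and the new nitrile-like bond would repay only part of that. It expected aryl stabilisation of the dipole to moderate this cost.

How high is the saddle point, then? Throughout, the level is ωB97M-V/def2-TZVP//B3LYP-D3(BJ)/def2-SVP in the gas phase and the energies are given in electronic energy, unless something else is named; a barrier is counted from the reactant at its lowest located minimum. The calculation finds a 46.9 kcal/mol barrier in electronic energy above the reactant at its lowest located minimum at ωB97M-V/def2-TZVP//B3LYP-D3(BJ)/def2-SVP in the gas phase. The blind forecast of 38.0 kcal/mol for the barrier in electronic energy above the reactant at its lowest located minimum at ωB97M-V/def2-TZVP//B3LYP-D3(BJ)/def2-SVP in the gas phase came out 8.9 kcal/mol too low.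

That figure is the bare starting point, and the next kinds of energy follow from it. The first correction gives a 43.3 kcal/mol barrier in electronic energy with zero-point energy above the reactant at its lowest located minimum at ωB97M-V/def2-TZVP//B3LYP-D3(BJ)/def2-SVP in the gas phase. Next comes a 44.0 kcal/mol barrier in enthalpy above the reactant at its lowest located minimum at ωB97M-V/def2-TZVP//B3LYP-D3(BJ)/def2-SVP in the gas phase.

The free energy of activation is the difference in Gibbs free energy between the saddle point and the reactant, the quantity that enters the rate constant of the step. The harmonic treatment gives a 42.3 kcal/mol barrier in free energy (harmonic, 1 atm) above the reactant at its lowest located minimum at ωB97M-V/def2-TZVP//B3LYP-D3(BJ)/def2-SVP in the gas phase. A separate treatment of the low modes gives a 42.6 kcal/mol barrier in free energy (low modes after Grimme, 1 atm) above the reactant at its lowest located minimum at ωB97M-V/def2-TZVP//B3LYP-D3(BJ)/def2-SVP in the gas phase. A change of standard state gives a 42.3 kcal/mol barrier in free energy (harmonic, 1 M) above the reactant at its lowest located minimum at ωB97M-V/def2-TZVP//B3LYP-D3(BJ)/def2-SVP in the gas phase and, for the low modes, a 42.6 kcal/mol barrier in free energy (low modes after Grimme, 1 M) above the reactant at its lowest located minimum at ωB97M-V/def2-TZVP//B3LYP-D3(BJ)/def2-SVP in the gas phase.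

The remaining variable is the level of theory. Side by side, the barrier in electronic energy above the reactant at its lowest located minimum in the gas phase, always with the saddle point and the minima on both sides as optimised at B3LYP-D3(BJ)/def2-SVP, comes to 37.5 kcal/mol at B3LYP-D3(BJ)/def2-SVP, 49.4 kcal/mol at ωB97X-D/def2-SVP, 46.5 kcal/mol at ωB97X-D/def2-TZVP and 46.9 kcal/mol at ωB97M-V/def2-TZVP. In terms of shifts, set against B3LYP-D3(BJ)/def2-SVP, ωB97X-D/def2-SVP//B3LYP-D3(BJ)/def2-SVP raises the barrier, counted from the reactant at its lowest located minimum, by 11.9 kcal/mol, both in electronic energy in the gas phase. Likewise, set against B3LYP-D3(BJ)/def2-SVP, ωB97X-D/def2-TZVP//B3LYP-D3(BJ)/def2-SVP raises the barrier, counted from the reactant at its lowest located minimum, by 8.9 kcal/mol, both in electronic energy in the gas phase.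

Where does the step lead? The path has a 20.2 kcal/mol reaction energy in electronic energy between the minima at the two ends of the path at ωB97M-V/def2-TZVP//B3LYP-D3(BJ)/def2-SVP in the gas phase. It also has a 15.3 kcal/mol reaction energy in electronic energy between the minima at the two ends of the path at B3LYP-D3(BJ)/def2-SVP in the gas phase. The step further has a 22.2 kcal/mol reaction energy in electronic energy between the separate, relaxed molecules of the two sides at ωB97M-V/def2-TZVP//B3LYP-D3(BJ)/def2-SVP in the gas phase. The blind forecast of 21.0 kcal/mol for the reaction energy in electronic energy between the separate, relaxed molecules of the two sides at ωB97M-V/def2-TZVP//B3LYP-D3(BJ)/def2-SVP in the gas phase came out 1.2 kcal/mol too low, which counts as a hit.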